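`C[C:4]#[N+:2][O-:7].c1cncc([CH:1]=[CH2:9])c1`

What happens to the barrier when the group on C4 is swapped, and which other quantity changes along with it?

Let us start with the ring of atoms in which the bonds change. It has five atoms: C4, N2 and O7 come from one molecule, C1 and C9 from the other, and at the transition state all five stand in one ring. Write out the methyl member in full, `C[C:4]#[N+:2][O-:7].c1cncc([CH:1]=[CH2:9])c1>>C[C:4]1=[N:2][O:7][C@H:1](c2cccnc2)[CH2:9]1`, and you can trace each atom. The first molecule is `C[C:4]#[N+:2][O-:7]`, with the reacting chain C4, N2, O7, a formal plus charge on N2 and a formal minus charge on O7. The second is `[CH2:9]=[CH:1]c1cccnc1`. Its two reacting atoms are C1, the carbon that bears the pyridine ring, and C9, the methylene end.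

Two bonds form: C4-C9 and O7-C1. Meanwhile C4-N2 drops to a double bond, and C9-C1 drops to a single bond. The drawn product, `C[C:4]1=[N:2][O:7][C@H:1](c2cccnc2)[CH2:9]1`, has a five-membered ring with one carbon-nitrogen double bond in it, and the pyridine ring is attached at the carbon labelled C1.

Now look at what differs. The second molecule is the same in all four members, and the labels of the ring atoms are the same too. What varies is the group on C4, and C4 is itself one of the ring atoms. The varied group is therefore bonded directly to a reacting atom. In the methyl member that group is a single carbon. The molecule `[O-:7][N+:2]#[C:4]c1ccc(F)cc1` carries a 4-fluorophenyl group, `[O-:7][N+:2]#[C:4]c1ccc(Cl)cc1` a 4-chlorophenyl group and `N#Cc1ccc([C:4]#[N+:2][O-:7])cc1` a 4-cyanophenyl group. Those three belong together as drawn: a phenyl ring is bonded to C4, and the fluorine, the chlorine or the cyano group stands on the ring carbon opposite the one bonded to C4. The methyl member stands apart, with no ring on C4.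

That leaves some questions open. How high is the barrier in each member? Does the reaction energy change along with it? And what do the two new bonds look like at the transition state?

Before we come to energies, a word on how they are counted. What follows is electronic energy at ωB97M-V/def2-TZVP on geometries from B3LYP-D3(BJ)/def2-SVP in the gas phase wherever nothing else is named, with each barrier counted from the separated molecules.

Comparing the methyl member with the 4-fluorophenyl member, the barrier in electronic energy above the separated molecules at ωB97M-V/def2-TZVP//B3LYP-D3(BJ)/def2-SVP in the gas phase for the methyl member, 12.9 kcal/mol, and that for the 4-fluorophenyl member, 12.2 kcal/mol, are about the same. For the 4-chlorophenyl and 4-cyanophenyl members, the barrier in electronic energy above the separated molecules at ωB97M-V/def2-TZVP//B3LYP-D3(BJ)/def2-SVP in the gas phase for the 4-chlorophenyl member, 12.1 kcal/mol, and that for the 4-cyanophenyl member, 11.8 kcal/mol, are about the same. The calculation finds a range of 1.1 kcal/mol between the lowest and the highest value of the barrier in electronic energy above the separated molecules at ωB97M-V/def2-TZVP//B3LYP-D3(BJ)/def2-SVP in the gas phase in the series.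

Next comes the reaction energy, which compares the two separate molecules with the closed ring. Across the members, in rising order of the reaction energy in electronic energy between the separate, relaxed molecules of the two sides at ωB97M-V/def2-TZVP//B3LYP-D3(BJ)/def2-SVP in the gas phase: the 4-cyanophenyl member, -50.4 kcal/mol, and the 4-chlorophenyl member, -49.8 kcal/mol, and the 4-fluorophenyl member, -49.6 kcal/mol, about the same; the methyl member, -48.3 kcal/mol.

Now to the transition state itself. The distances to look at are C4-C9 and O7-C1, the two new bonds. The optimised structures show lengths of 2.17 Å for C4-C9 and 2.45 Å for O7-C1 at the transition state of the methyl member and lengths of 2.19 Å for C4-C9 and 2.45 Å for O7-C1 at the transition state of the 4-fluorophenyl member. For the remaining two, the calculation has lengths of 2.19 Å for C4-C9 and 2.45 Å for O7-C1 at the transition state of the 4-chlorophenyl member and lengths of 2.21 Å for C4-C9 and 2.47 Å for O7-C1 at the transition state of the 4-cyanophenyl member.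

How far has each bond come in its bonding? For that question we turn to bond orders, and the bond orders are of Wiberg's kind, in the IAO basis, at B3LYP-D3(BJ)/def2-SVP. Taking the bond C4-C9, C4-C9 has made 32% of its change in bond order at the transition state of the methyl member, and C4-C9 has made 31% of its change in bond order at the transition state of the 4-fluorophenyl member. C4-C9 has made 31% of its change in bond order at the transition state of the 4-chlorophenyl member, and C4-C9 has made 30% of its change in bond order at the transition state of the 4-cyanophenyl member. Turning to O7-C1, O7-C1 has made 19% of its change in bond order at the transition state of the methyl member, and O7-C1 has made 18% of its change in bond order at the transition state of the 4-fluorophenyl member. O7-C1 has made 18% of its change in bond order at the transition state of the 4-chlorophenyl member, and O7-C1 has made 18% of its change in bond order at the transition state of the 4-cyanophenyl member.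

One last question, then: where on the path does the saddle point stand? The transition state is early in all four members.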